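I take the step as drawn: `Fc1c(F)c(F)c([C@@H:1]([O:4][CH:8]=[CH2:6])[CH:3]=[CH2:7])c(F)c1F>>Fc1c(F)c(F)c(/[CH:1]=[CH:3]/[CH2:7][CH2:6][CH:8]=[O:4])c(F)c1F`.

The forecaster thought of the aryl group on C1 straight away. I read the atoms one at a time. C1 bears the ring with five fluorines, the oxygen O4 and the carbon C3. C3 is double-bonded to C7. O4 is also bonded to C8, and C8 is double-bonded to C6. That gives me a chain of six atoms: C1, O4, C8, C6, C7, C3. Its two ends, C6 and C7, are the carbons that must join.

The step drawn here, read from left to right, is a Claisen-type [3,3]-sigmatropic rearrangement of an allyl vinyl or allyl aryl ether, sulfide or amine.

I write down the changes. C6-C7 forms. O4-C1 breaks. C8-O4 rises to a double bond, so the product is an aldehyde. C1-C3 rises to a double bond, drawn trans, beside the ring. C6-C8 drops to a single bond. C3-C7 drops to a single bond. That is everything the drawing gives me.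

Now I follow the forecaster's reasoning. The forecaster reasoned that the aryl group would stabilize developing positive and radical character at C1 by conjugation. It reasoned that the forming C1-C3 double bond would also be conjugated with the ring. Both effects should pull the transition state toward a more dissociative character. The forecaster expected O4-C1 to be stretched well beyond its equilibrium length. It expected C6-C7 to be still long and only weakly formed. The forecaster judged that the fluorinated ring would temper the cationic character at C1 somewhat. It concluded that conjugation should still bring the barrier below that of an unsubstituted ether. The forecaster thought the product would lie well downhill, with a styryl unit and a carbonyl replacing an enol ether and a terminal alkene. It reasoned that this should leave bond formation somewhat earlier than bond breaking. It concluded that the transition state would be central overall.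

Now I turn to the calculation. I fix the ground: what follows is free energy (harmonic, 1 atm) at ωB97M-V/def2-TZVP on geometries from B3LYP-D3(BJ)/def2-SVP in the gas phase, with each barrier counted from the reactant at its lowest located minimum, wherever nothing else is named.

Where does the step end? The calculation gives a reaction energy that comes to -21.9 kcal/mol between the reactant and the product, each at its lowest located minimum, in free energy (harmonic, 1 atm) at ωB97M-V/def2-TZVP//B3LYP-D3(BJ)/def2-SVP in the gas phase.

How high is the climb on the way there? The saddle point stands at a 28.8 kcal/mol barrier above the reactant at its lowest located minimum, in free energy (harmonic, 1 atm) at ωB97M-V/def2-TZVP//B3LYP-D3(BJ)/def2-SVP in the gas phase. The blind forecast of 26.0 kcal/mol for the barrier in free energy (harmonic, 1 atm) above the reactant at its lowest located minimum at ωB97M-V/def2-TZVP//B3LYP-D3(BJ)/def2-SVP in the gas phase came out 2.8 kcal/mol too low.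

Next I take O4-C1, the bond that breaks. The starting structure has O4-C1 measuring 1.43 Å at the reactant end of the path. The saddle point has O4-C1 measuring 1.94 Å at the transition state. The forecast of 2.02 Å for O4-C1 came out 0.08 Å too long, which counts as a hit.

I move on to C6-C7, the bond that forms. The path ends with C6-C7 measuring 1.54 Å at the product end of the path. The saddle point has C6-C7 measuring 2.52 Å at the transition state. The forecast of 2.30 Å for C6-C7 came out 0.22 Å too short.

Lengths alone leave me short of a measure of progress, so I go to bond orders and charges. The bond orders are of Wiberg's kind, in the IAO basis and the charges are IAO charges, at B3LYP-D3(BJ)/def2-SVP.

I begin with the two drawn bonds. The saddle point has O4-C1 with a bond order of 0.41 at the transition state and C6-C7 with a bond order of 0.23. One pair of the shifting bonds shows C8-O4 with a bond order of 1.36 and C6-C8 with a bond order of 1.57. The remaining pair shows C1-C3 with a bond order of 1.29 and C3-C7 with a bond order of 1.63.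

I check the charges at two atoms, each at both places on the path. The oxygen has -0.33 e on O4 at the reactant end of the path and -0.43 e on O4 at the transition state. The vinyl end has -0.36 e on C6 at the reactant end of the path and -0.32 e on C6 at the transition state.

What does the path look like as a whole? The path has a single stage. Along the path O4-C1 changes before C6-C7. The calculation also has a synchronicity of 0.60 at the transition state.

How far has each bond come? O4-C1 has covered 55% of the way to its product bond order at the transition state. C6-C7 has covered 24% of the way to its product bond order. The two forming and breaking bonds have made 39% of their change in bond order on average. The blind forecast that the transition state would be central does not hold: the saddle point is early.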